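What sits on the reacting atoms? Take the reaction as drawn, `CN/[C:9](=[N:8]/[H])[CH:7](C)C[CH:1]=[CH2:2]>>CN[C:9]#[N:8].C[CH:7]1C[CH:1]1[CH3:2]`. C9 carries a methylamino group and is double-bonded to N8, and N8 holds H8 as its one hydrogen. The next atom along is C7, which bears a methyl group and a hydrogen. A methylene group links C7 to C1. C1 and C2 are the two carbons of a terminal alkene, with C2 as the methylene end.

What must change can also be read off before any calculation is asked. C2-H8 forms and C7-C1 forms. H8-N8 breaks and C7-C9 breaks. C9-N8 goes from the double bond of the reactant to the triple bond of the product with the cyano group, and C1-C2 drops to a single bond. The second product is a ring of three carbons with two methyl groups on it, one on C7 and one on C1, the latter being the former alkene end C2. At the transition state the reacting atoms form a ring of six atoms.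

What would one expect from these structures alone? The forecaster reasoned that building the three-membered ring would be a heavy cost on the barrier. It argued that the products would lie above the reactant, so the transition state should come late. The forecaster expected the move of H8 to run ahead of the closure of C7-C1. It reasoned that moving H8 early would build triple-bond character at C9. That character should then loosen C7-C9 and push C7 onto C1. The forecaster concluded that the ring closure would lag yet finish in the same descent, and that the path would have one stage.

Each of those claims needs a number behind it, and a sceptic wants to know what the numbers stand for. For all that comes now, energies are given in electronic energy at B3LYP-D3(BJ)/def2-SVP in the gas phase, unless something else is named, and a barrier is counted from the minimum at the reactant end of the path. Likewise, by bond order is meant the Wiberg bond order in the IAO basis.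

The four bonds to watch are the two that form and the two that break. Where do they stand near the start of the stretch that matters? 1% into the stretch of the path in which the bonds change, the electronic energy at B3LYP-D3(BJ)/def2-SVP in the gas phase stands at 35.1 kcal/mol above the minimum at the reactant end of the path; C2-H8 is 2.00 Å long (bond order 0.03), C7-C1 is 2.31 Å long (0.03), H8-N8 is 1.02 Å long (0.88), C7-C9 is 1.78 Å long (0.86).

The next thing to know is where the summit of the path lies. The transition state comes at 51% of the stretch of the path in which the bonds change. The blind forecast that the transition state would be late does not hold: judged by how far the bond changes have come, the transition state is central.

How high is that summit? The climb to the transition state comes out as a barrier of 81.4 kcal/mol in electronic energy above the minimum at the reactant end of the path at B3LYP-D3(BJ)/def2-SVP in the gas phase. Beside it stands a barrier of 88.1 kcal/mol in electronic energy above the minimum at the reactant end of the path at ωB97M-V/def2-TZVP//B3LYP-D3(BJ)/def2-SVP in the gas phase. As for the height, the blind forecast of 55.0 kcal/mol for the barrier in electronic energy above the minimum at the reactant end of the path at B3LYP-D3(BJ)/def2-SVP in the gas phase was 26.4 kcal/mol too low.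

Do the bonds change together or one after the other? That has to be asked bond by bond, and the useful mark for each is the place on the path where it has gone through the middle of its change. Two of the four come up for a check: H8-N8 is half changed at 49% of the stretch of the path in which the bonds change, and C7-C1 is half changed at 53% of that stretch. For the other two, C2-H8 is half changed at 50% of that stretch, and C7-C9 is half changed at 47% of that stretch. The transition state itself offers one more comparison: C7-C9 and H8-N8 are about equally far along at the transition state. Turning to the sequence, the blind forecast that H8-N8 would change before C7-C1 along the path stays open: the calculation does not settle it.

What does the molecule look like on the far side of the summit? The same four bonds are the ones to inspect again. 74% into the stretch of the path in which the bonds change, the electronic energy at B3LYP-D3(BJ)/def2-SVP in the gas phase stands at 68.0 kcal/mol above the minimum at the reactant end of the path; C2-H8 is 1.12 Å long (bond order 0.81), C7-C1 is 1.83 Å long (0.76), H8-N8 is 1.69 Å long (0.12), C7-C9 is 2.33 Å long (0.12).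

The point at 74% of that stretch is not the path's end: its energy stands 45.0 kcal/mol above the minimum at the product end of the path. Between the two ends of the path stands a reaction energy of 23.0 kcal/mol in electronic energy between the minima at the two ends of the path at B3LYP-D3(BJ)/def2-SVP in the gas phase.

How many stages does the path have? The blind forecast that the path would run in one stage holds: the path has a single stage.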